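Two ring bonds have to go in `COc1ccccc1[N:6]1[CH2:1][C:7](C)(C)[C:9]1=O>>COc1ccccc1[N:6]=[C:9]=O.C[C:7](C)=[CH2:1]`: C7-C9 breaks and C1-N6 breaks. No new pair of atoms is joined. The atoms that stay bonded take up the slack: C7-C1 rises to a double bond, and N6-C9 rises to a double bond.

The reactant `COc1ccccc1[N:6]1[CH2:1][C:7](C)(C)[C:9]1=O` is a four-membered ring with a carbonyl group in it. N6 carries the methoxyphenyl group, C7 carries two methyl groups, C1 is a plain methylene, and C9 carries the carbonyl oxygen. So the ring comes apart into two molecules: C7 leaves with C1 as `C=C(C)C`, and N6 leaves with C9 as `COc1ccccc1N=C=O`.

The step drawn here, read from left to right, is a [2+2] cycloreversion of a beta-lactam to an alkene and an isocyanate.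

What I want from a computed result is plain. How high is the barrier to this? From which point is it counted? How far does the number move when the same structures go through other levels? And where does the step end up in energy?

Before any figure, the ground rules: unless something else is named, barriers are counted from the reactant at its lowest located minimum and given in electronic energy, in the gas phase, at ωB97M-V/def2-TZVP//B3LYP-D3(BJ)/def2-SVP. On those terms the calculation arrives at a 59.4 kcal/mol barrier at ωB97M-V/def2-TZVP//B3LYP-D3(BJ)/def2-SVP in the gas phase, in electronic energy, above the reactant at its lowest located minimum.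

The path from the saddle point also runs down to a minimum at its reactant end, and that minimum is a starting point in its own right. That end of the path carries a 59.4 kcal/mol barrier at ωB97M-V/def2-TZVP//B3LYP-D3(BJ)/def2-SVP in the gas phase, in electronic energy, above the minimum at the reactant end of the path.

Next comes the level. The structures stay put in this comparison, and only the way the energy is worked out on them changes. On the geometries optimised at B3LYP-D3(BJ)/def2-SVP, the saddle point's and those of the minima on both sides, the barrier in electronic energy above the reactant at its lowest located minimum in the gas phase comes to 56.1 kcal/mol at B3LYP-D3(BJ)/def2-SVP, 52.0 kcal/mol at B3LYP-D3(BJ)/def2-TZVP, 60.6 kcal/mol at ωB97X-D/6-311+G(d,p), 65.1 kcal/mol at ωB97X-D/def2-SVP and 59.4 kcal/mol at ωB97M-V/def2-TZVP.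

I read each switch against the level that produced the geometries. For the first switch, in electronic energy in the gas phase, the change from B3LYP-D3(BJ)/def2-SVP to B3LYP-D3(BJ)/def2-TZVP//B3LYP-D3(BJ)/def2-SVP lowers the barrier, counted from the reactant at its lowest located minimum, by 4.1 kcal/mol. For the second, in electronic energy in the gas phase, the change from B3LYP-D3(BJ)/def2-SVP to ωB97X-D/6-311+G(d,p)//B3LYP-D3(BJ)/def2-SVP raises the barrier, counted from the reactant at its lowest located minimum, by 4.5 kcal/mol. For the third, in electronic energy in the gas phase, the change from B3LYP-D3(BJ)/def2-SVP to ωB97X-D/def2-SVP//B3LYP-D3(BJ)/def2-SVP raises the barrier, counted from the reactant at its lowest located minimum, by 9.0 kcal/mol.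

That leaves the other end of the path, the one with the isocyanate and the alkene. The step shows a reaction energy of 12.4 kcal/mol at B3LYP-D3(BJ)/def2-SVP in the gas phase, in electronic energy, between the minima at the two ends of the path. The path carries a reaction energy of 14.9 kcal/mol at ωB97M-V/def2-TZVP//B3LYP-D3(BJ)/def2-SVP in the gas phase, in electronic energy, between the minima at the two ends of the path.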